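`CC[c:2]1[n:3][n:7](C)[c:5](=O)[o:8]1`

An ethyl group sits on C2 and a methyl group on N7 in `CC[c:2]1[n:3][n:7](C)[c:5](=O)[o:8]1>>CC[C:2]#[N+:3][N-:7]C.O=[C:5]=[O:8]`.

As drawn, from left to right, this step is a loss of carbon dioxide from a 1,3,4-oxadiazol-2(3H)-one to a nitrile imine.

What does the reactant hold? The molecule `CC[c:2]1[n:3][n:7](C)[c:5](=O)[o:8]1` is a five-membered ring, and its atoms run C2, N3, N7, C5, O8 and back to C2. C2 stands between N3 and O8 and carries the ethyl group outside the ring. N7 stands between N3 and C5 and carries the methyl group. C5 stands between N7 and O8 and carries a carbonyl oxygen outside the ring. N3 bears no substituent, and O8 is the ring oxygen, joined to the two ring carbons C2 and C5.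

Which bonds are lost? Two ring bonds break: C2-O8 and N7-C5. These two bonds share no atom, and they divide the ring into two fragments. One fragment holds C2, N3 and N7 with their ethyl and methyl groups. The other holds C5, O8 and the carbonyl oxygen. One molecule gives two.

What is new in the two products? In the smaller fragment, C5-O8 rises to a double bond, and C5 now bears two double bonds to oxygen: this is carbon dioxide, `O=C=O`. The larger fragment is the open chain `CC[C:2]#[N+:3][N-:7]C`. Here C2-N3 rises to a triple bond, and C2 bears the ethyl group and N3 alone. N3 has a positive formal charge, and N7 has a negative formal charge beside its methyl group.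

Counted from the reactant at its lowest located minimum: electronic energies, gas phase, geometries from B3LYP-D3(BJ)/def2-SVP throughout.

From B3LYP-D3(BJ)/def2-SVP to ωB97M-V/def2-TZVP this step's barrier goes from 54.2 kcal/mol to 59.7 kcal/mol: by +5.5 kcal/mol.

That move has a median of +5.6 kcal/mol in its class (83 steps computed alike) and runs from +5.0 kcal/mol to +6.7 kcal/mol in eight of ten: this step lies inside that span.

The barrier at B3LYP-D3(BJ)/def2-SVP with the class's median added came within 1.1 kcal/mol of the barrier at ωB97M-V/def2-TZVP in eight of ten or more of these steps: allow for as much on a next step of the class.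

For this step too the sum came within the allowance: 59.8 kcal/mol, 0.1 kcal/mol from its barrier at ωB97M-V/def2-TZVP; with nothing added the two barriers lie 5.5 kcal/mol apart; this step is one of the 83 steps counted.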